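The bonds to be broken in `O=[C:6]1[CH2:4][C@@:8](c2cccnc2)(C(F)(F)F)[O:3]1>>O=[C:6]=[O:3].FC(F)(F)[C:8](c1cccnc1)=[CH2:4]` are C4-C6 and C8-O3, while C4-C8 rises to a double bond and O3-C6 rises to a double bond. As drawn, from left to right, this step is a loss of carbon dioxide from a beta-lactone ([2+2] cycloreversion to an alkene).

The reactant `O=[C:6]1[CH2:4][C@@:8](c2cccnc2)(C(F)(F)F)[O:3]1` is a single neutral molecule whose ring has four atoms: O3, C6, C4 and C8, in that order around the ring. C6 is the carbonyl carbon of the lactone: it carries an exocyclic oxygen, which bears no label, and is bonded within the ring to O3 and to C4. C4 is a methylene carbon with two hydrogens, joined to C6 on one side and to C8 on the other. C8 is a quaternary carbon and the one stereocentre of the molecule, drawn with a defined configuration. Its four substituents are O3, C4, a trifluoromethyl group and a pyridine ring, which is joined through the ring carbon meta to the ring nitrogen. O3 is the ring oxygen, placed between C6 and C8. The four bonds that change are exactly the four bonds of the ring; the pyridine ring, the trifluoromethyl group and the exocyclic oxygen stay attached where they are drawn. The atoms of the one reactant are shared out between two neutral products. In carbon dioxide, `O=[C:6]=[O:3]`, C6 bears O3 and the exocyclic oxygen, each by a double bond. The other product is the alkene `FC(F)(F)[C:8](c1cccnc1)=[CH2:4]`: C4 is now a terminal methylene carbon doubly bonded to C8, and C8 bears the trifluoromethyl group and the pyridine ring and is no stereocentre any more.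

Counted from the reactant at its lowest located minimum: electronic energies, gas phase, geometries from B3LYP-D3(BJ)/def2-SVP throughout. At B3LYP-D3(BJ)/def2-SVP this step's barrier is 38.2 kcal/mol, at B3LYP-D3(BJ)/def2-TZVP 35.3 kcal/mol: a move by -2.9 kcal/mol. Eight of ten of the 166 steps of its class computed alike show a move between -3.9 kcal/mol and -2.3 kcal/mol, with a median of -3.1 kcal/mol: this step lies inside that span. In eight of ten or more of these steps the class's median, added to the barrier at B3LYP-D3(BJ)/def2-SVP, gave the barrier at B3LYP-D3(BJ)/def2-TZVP to within 0.8 kcal/mol: on a next step of the class computed alike allow for that much. For this step too the sum came within the allowance: 35.1 kcal/mol, 0.2 kcal/mol from its barrier at B3LYP-D3(BJ)/def2-TZVP. With the geometries unchanged, a better level, ωB97M-V/def2-TZVP, gives this step a barrier of 45.0 kcal/mol.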